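`C#[C:6][C@H:1](C)[CH2:3][C:8](C)=O`

Which bonds have to be made and broken among C1, C3, C6 and C8 is read from the reaction as drawn, `C#[C:6][C@H:1](C)[CH2:3][C:8](C)=O>>C[CH:1]=[CH2:3].C#[C:6][C:8](C)=O`. What changes in this step is this: a carbon-carbon bond forms, two carbon-carbon bonds break and a carbon-carbon single bond becomes a double bond; the class of this step holds steps that start from one molecule, taken from two public data sets and computed anew, that share one pattern of such changes with it. Of a structure only the changing bonds, and which of them have an atom in common, decide on membership; 10 non-hydrogen atoms is the largest member's size. C8-C6 forms, C1-C6 and C3-C8 break, and C1-C3 rises to a double bond. The reactant is an open-chain ketone that also carries a terminal alkyne. C8 is its carbonyl carbon, bearing the oxygen, a methyl group and the methylene carbon C3. C3 bears two hydrogens and links C8 to C1. C1 is a stereocentre with one hydrogen, a methyl group, C3 and the ethynyl group, attached through the inner alkyne carbon C6. C6 is triple-bonded to a terminal carbon that bears one hydrogen. At the saddle point the reacting atoms C1, C3, C8 and C6 form a ring of four atoms. The step gives two molecules. One is propene, whose new double bond joins C3, the methylene end, to C1, the former stereocentre, which now bears one hydrogen and the methyl group. The other is an alkynyl methyl ketone, whose new bond places C6 directly on the carbonyl carbon C8, so that C8 now bears the oxygen, the methyl group and the ethynyl group. In this class one molecule passes through the saddle point; level, geometries and harmonic frequencies: B3LYP-D3(BJ)/def2-SVP; an ideal gas, 298.15 K, 1 atm; barriers count from the minimum at the reactant end of the path. A Gibbs free energy of activation adds to the electronic barrier the changes in zero-point energy, thermal enthalpy and, times minus the temperature, entropy. A correction of -2.0 kcal/mol leads from this step's barrier of 81.8 kcal/mol in electronic energy to 79.8 kcal/mol in free energy. The class is counted over 406 steps: their median correction is -2.1 kcal/mol, and four in five of them fall between -3.5 kcal/mol and -1.0 kcal/mol; the step told here lies inside that range. The rule to carry over: electronic barrier less 2.1 kcal/mol gives the barrier in free energy, within 1.4 kcal/mol for at least four in five counted steps. For this step the median correction gives 79.7 kcal/mol, the computed barrier 79.8 kcal/mol: a gap of 0.1 kcal/mol, inside the margin.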